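How far along its path does the saddle point of this step lie, and does the step stand with its class?

We begin at the reactant end of the path, before any bond has started to change, with the whole step written out and its reacting atoms labelled: `CC(C)Cc1cc[c:9](-[c:6]2[n:8][o:5][c:4](=O)[o:2]2)cn1>>CC(C)Cc1cc[c:9]([N:8]=[C:6]=[O:2])cn1.O=[C:4]=[O:5]`. As drawn, from left to right, this step is a loss of carbon dioxide from a dioxazolone to an isocyanate (the Lossen type).

Take the reactant, `CC(C)Cc1cc[c:9](-[c:6]2[n:8][o:5][c:4](=O)[o:2]2)cn1`. It holds two rings, a pyridine and a five-membered dioxazolone, joined by one carbon-carbon bond. Now the labels. Walk round the dioxazolone from C6: it goes on to N8, then O5, then C4, then O2, and O2 closes the ring back onto C6. C4 carries a carbonyl oxygen outside the ring, an oxygen with no label of its own. C6 carries the pyridine ring through C9. N8, O5 and O2 carry nothing beyond their ring neighbours, and no reacting atom bears a hydrogen.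

On the pyridine side, C9 is a ring carbon with two ring neighbours, each of them a carbon bearing one hydrogen. One of those neighbours is bonded to the ring nitrogen. The isobutyl group stands on the ring carbon on the other side of that nitrogen, para to C9.

Now the products, `CC(C)Cc1cc[c:9]([N:8]=[C:6]=[O:2])cn1` and `O=[C:4]=[O:5]`. In the isocyanate, C9 is bonded to N8, N8 to C6, and C6 to O2. The other product is carbon dioxide, made up of C4, O5 and the unlabelled oxygen.

Reading the two sides against each other gives the changes. C9-N8 forms. C9-C6 breaks, N8-O5 breaks, and C4-O2 breaks. That makes one new bond and three lost. C6-O2 rises to a double bond, and O5-C4 rises to a double bond. The atoms of the dioxazolone part into two sets: N8, C6 and O2 stay on the pyridine ring as the isocyanate group, and C4 and O5 leave as carbon dioxide. The pyridine ring and the isobutyl group keep all their bonds as drawn.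

And how far have C9-N8, C9-C6, N8-O5 and C4-O2 come at the saddle point?

At B3LYP-D3(BJ)/def2-SVP in the gas phase: electronic energies, counted from the minimum at the reactant end of the path; a bond's progress is the share made of its change in Wiberg bond order between the path's two ends. The barrier comes to 41.7 kcal/mol, the reaction energy to -46.1 kcal/mol. At the saddle point C9-N8 measures 2.14 Å (bond order 0.17), C9-C6 measures 1.52 Å (bond order 0.85), N8-O5 measures 1.93 Å (bond order 0.35) and C4-O2 measures 2.12 Å (bond order 0.20). There the four forming and breaking bonds have come 45% of their way on the mean; in its class, 206 steps computed alike, the median is 45% and eight of ten lie between 44% and 46%: this step lies at that median. Halved at the median of their reaction energies, -46.1 kcal/mol, these steps show a median of 45% at the saddle points of the more downhill half and of 45% in the other half: within a point of each other: in this class the two halves do not part; this step is of the more downhill half. Three classes computed alike, in the order of their median reaction energies, each with that median and with the median of how far the bonds have come at its saddle points: this step's own class, 206 steps: -46.1 kcal/mol, 45%; 91 steps of the kind a [4+2] cycloaddition of an alpha-oxoketene with a carbonyl compound to a 1,3-dioxin-4-one: -23.1 kcal/mol, 24%; 528 steps of the kind a [1,5]-sigmatropic hydrogen shift: -3.2 kcal/mol, 49%. On a next step of this step's class allow for one point to either side of the class's median: eight of ten or more of its steps lie within that.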